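The diene `Cl[C:6]1=[CH:3][CH:9]=[CH:2]C1` carries a chlorine atom on C6, one end of its diene unit, while C2, the other end, bears a hydrogen. A methylene group joins C6 to C2 and closes a five-membered ring, and C3 and C9 stand between the two ends, each with one hydrogen. In `FC(F)C[CH:1]=[O:4]`, C1 is the aldehyde carbon and O4 its oxygen; C1 also bears a methylene group, and that group is joined to a carbon with two fluorine atoms. The drawn product is `FC(F)C[C@H:1]1[C@:6]2(Cl)C[C@@H:2]([CH:9]=[CH:3]2)[O:4]1`, in which C6 keeps the chlorine and is bonded to C1, while O4 bridges C1 and C2. Two bonds form: C6-C1 and C2-O4. C3-C9 rises to a double bond. C6-C3 drops to a single bond, C9-C2 drops to a single bond and C1-O4 drops to a single bond. As drawn, from left to right, this step is a hetero-Diels-Alder reaction of a diene with a heterodienophile. At the saddle point the reacting atoms form a ring of six atoms, and the transition state is endo.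

The saddle point and the minima on both sides were optimised at B3LYP-D3(BJ)/def2-SVP in the gas phase, and every other level here is a single point on those structures. How high is the barrier at the level of the optimisation, what is the reaction energy, and what values appear at the other levels? Energies are given in electronic energy at B3LYP-D3(BJ)/def2-SVP in the gas phase and a barrier is counted from the separated molecules, unless something else is named. The calculation finds a 13.5 kcal/mol barrier in electronic energy above the separated molecules at B3LYP-D3(BJ)/def2-SVP in the gas phase. Between the two sides stands a reaction energy that comes to -12.7 kcal/mol in electronic energy between the separate, relaxed molecules of the two sides at B3LYP-D3(BJ)/def2-SVP in the gas phase.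

What appears when the functional stays and the basis set is exchanged? This single point yields a 13.2 kcal/mol barrier in electronic energy above the separated molecules at B3LYP-D3(BJ)/6-31G(d)//B3LYP-D3(BJ)/def2-SVP in the gas phase. For the two sides it yields a reaction energy that comes to -13.6 kcal/mol in electronic energy between the separate, relaxed molecules of the two sides at B3LYP-D3(BJ)/6-31G(d)//B3LYP-D3(BJ)/def2-SVP in the gas phase. From B3LYP-D3(BJ)/def2-SVP to B3LYP-D3(BJ)/6-31G(d)//B3LYP-D3(BJ)/def2-SVP the barrier, counted from the separated molecules, moves by 0.3 kcal/mol: the two values count as about the same; both barriers are in electronic energy in the gas phase.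

The next level brings another functional and another basis set, and its single point yields a 15.6 kcal/mol barrier in electronic energy above the separated molecules at PBE0-D3(BJ)/def2-TZVP//B3LYP-D3(BJ)/def2-SVP in the gas phase. The two sides are then separated by a reaction energy that comes to -15.8 kcal/mol in electronic energy between the separate, relaxed molecules of the two sides at PBE0-D3(BJ)/def2-TZVP//B3LYP-D3(BJ)/def2-SVP in the gas phase. From B3LYP-D3(BJ)/def2-SVP to PBE0-D3(BJ)/def2-TZVP//B3LYP-D3(BJ)/def2-SVP the barrier, counted from the separated molecules, rises by 2.1 kcal/mol; both barriers are in electronic energy in the gas phase.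

Two further levels remain. The first of them assigns this saddle point a 17.2 kcal/mol barrier in electronic energy above the separated molecules at M06-2X/6-311+G(d,p)//B3LYP-D3(BJ)/def2-SVP in the gas phase. Its value for the two sides is a reaction energy that comes to -15.8 kcal/mol in electronic energy between the separate, relaxed molecules of the two sides at M06-2X/6-311+G(d,p)//B3LYP-D3(BJ)/def2-SVP in the gas phase. From B3LYP-D3(BJ)/def2-SVP to M06-2X/6-311+G(d,p)//B3LYP-D3(BJ)/def2-SVP the barrier, counted from the separated molecules, rises by 3.7 kcal/mol; both barriers are in electronic energy in the gas phase. The remaining single point assigns an 18.5 kcal/mol barrier in electronic energy above the separated molecules at ωB97M-V/def2-TZVP//B3LYP-D3(BJ)/def2-SVP in the gas phase. Beside it stands a reaction energy that comes to -15.2 kcal/mol in electronic energy between the separate, relaxed molecules of the two sides at ωB97M-V/def2-TZVP//B3LYP-D3(BJ)/def2-SVP in the gas phase. From B3LYP-D3(BJ)/def2-SVP to ωB97M-V/def2-TZVP//B3LYP-D3(BJ)/def2-SVP the barrier, counted from the separated molecules, rises by 5.0 kcal/mol; both barriers are in electronic energy in the gas phase.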